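What can anyone know before a single energy exists? The forecaster had the drawing and its bare setting: `C[S:6]C1CC1.Fc1ccc([C:7](=[O:8])[O:1][OH:5])cc1>>C[S@:6](C1CC1)=[O:5].Fc1ccc([C:7]([OH:8])=[O:1])cc1`. Barrier, lengths and charges lay out of its sight. The step drawn here, read from left to right, is an oxidation of a sulfide or thiophene at sulfur by a peracid. Partner A is `C[S:6]C1CC1`, which bears S6, and partner B is `[O:8]=[C:7]([O:1][OH:5])c1ccc(F)cc1`, which bears O1, H5, O5, C7 and O8.

What does the drawing settle by itself? In partner A, S6 stands between a methyl group and a three-membered ring. In partner B, a chain runs from C7 through O1 and O5 to H5, and C7 also carries O8 as its carbonyl oxygen. Two bonds form and two break: S6-O5 and H5-O8 form, O5-H5 and O5-O1 break.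

Everything past that has to be reasoned. The forecaster reasoned that the lone pair of S6 would attack O5 and that O5-O1 would be cleaved as the new bond formed. The forecaster argued that a bimolecular step would carry an entropic penalty on top of a rather low electronic barrier. The free-energy barrier was guessed from those two terms. The forecaster reasoned that a highly exothermic step driven by the nucleophile should reach its transition state before much bond reorganisation. O5-O1 should then be moderately stretched, and H5 should remain essentially bonded to O5. The transition state was expected to be early.

What has to be known before a height means anything? Its footing: here the level is ωB97M-V/def2-TZVP//B3LYP-D3(BJ)/def2-SVP in the gas phase and the energies are given in free energy (harmonic, 1 atm), unless something else is named; a barrier is counted from the separated molecules. How do the two ends of the drawing compare? The calculation gives a reaction energy of -45.2 kcal/mol in free energy (harmonic, 1 atm) between the separate, relaxed molecules of the two sides at ωB97M-V/def2-TZVP//B3LYP-D3(BJ)/def2-SVP in the gas phase. And what stands between those ends? The climb comes out as a barrier of 24.1 kcal/mol in free energy (harmonic, 1 atm) above the separated molecules at ωB97M-V/def2-TZVP//B3LYP-D3(BJ)/def2-SVP in the gas phase. The blind forecast of 21.0 kcal/mol for the barrier in free energy (harmonic, 1 atm) above the separated molecules at ωB97M-V/def2-TZVP//B3LYP-D3(BJ)/def2-SVP in the gas phase came out 3.1 kcal/mol too low.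

Is the top of that climb a genuine saddle point, and is there anything else on the way? The optimised structure has a single imaginary frequency of 311i cm-1, and the path has a single stage. Which atoms move in that mode? S6-O5 makes up 52% of the stretching of the four forming and breaking bonds in the imaginary mode, and O5-O1 makes up 45% of the stretching of the four forming and breaking bonds in the imaginary mode. H5-O8 makes up 3% of the stretching of the four forming and breaking bonds in the imaginary mode, and O5-H5 makes up 0% of the stretching of the four forming and breaking bonds in the imaginary mode.

Now the geometry, one bond at a time, starting with the peroxy bond. The path takes it from O5-O1 measuring 1.42 Å at the reactant end of the path to O5-O1 measuring 1.77 Å at the transition state. The forecast of 1.85 Å for O5-O1 came out 0.08 Å too long, which counts as a hit. What has to be asked next concerns the bond from O5 to H5. The path shows O5-H5 measuring 1.00 Å at the reactant end of the path and O5-H5 measuring 1.00 Å at the transition state. The forecast of 1.02 Å for O5-H5 came out 0.02 Å too long, which counts as a hit. That leaves the two new bonds. The saddle point shows S6-O5 measuring 2.22 Å and H5-O8 measuring 1.71 Å. The path ends with S6-O5 measuring 1.53 Å at the product end of the path and H5-O8 measuring 1.01 Å.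

Distances alone give no scale for how far a bond has changed, so a second measure is needed: the bond orders are of Wiberg's kind, in the IAO basis and the charges are IAO charges, at B3LYP-D3(BJ)/def2-SVP. Which pairing of frontier orbitals is on offer between the partners? The gap from the HOMO of partner B to the LUMO of partner A at B3LYP-D3(BJ)/def2-SVP, 8.6 eV, is larger than the gap from the HOMO of partner A to the LUMO of partner B at B3LYP-D3(BJ)/def2-SVP, 4.0 eV. How much charge has crossed at the saddle point? Partner A has given up 0.39 e of charge at the transition state, and partner B has taken up 0.39 e of charge at the transition state. On the atom at the centre of partner A, the path runs from a charge of 0.13 e on S6 at the reactant end of the path to a charge of 0.39 e on S6 at the transition state. On the oxygen that stays with C7, it runs from a charge of -0.16 e on O1 at the reactant end of the path to a charge of -0.33 e on O1 at the transition state.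

One question remains: how far has each bond come when the top is reached? The bond order of O5-H5 at the transition state, 0.74, is larger than that of O5-O1, 0.56. S6-O5 has made 34% of its change in bond order at the transition state, and O5-O1 has made 43% of its change in bond order. H5-O8 has made 12% of its change in bond order, and O5-H5 has made 2% of its change in bond order. On average the four forming and breaking bonds stand at 22% of their change in bond order. The blind forecast that the transition state would be early holds: this is an early transition state.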